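`CO[B:1](OC)[C@@H:2]1[CH:7]=[CH:3][CH:8]=[C:9]1C#N`

Boron atom B1, carrying two methoxy groups, sits on C2 in the reactant of the step `CO[B:1](OC)[C@@H:2]1[CH:7]=[CH:3][CH:8]=[C:9]1C#N>>CO[B:1](OC)[C@H:7]1[CH:2]=[C:9](C#N)[CH:8]=[CH:3]1`, and C2 also bears a hydrogen. C2 is the one saturated carbon of a five-membered ring, flanked by C7, which bears a hydrogen, and by C9, which bears the cyano group. The ring's two double bonds are C7-C3 and C8-C9, and C3 and C8, each with one hydrogen, are joined by a single bond. As drawn, from left to right, this step is a [1,5]-sigmatropic shift of a boryl group around a cyclopentadiene ring. B1-C2 breaks and B1-C7 forms, and the boron ends up on the ring neighbour of C2 that has no cyano group. C7-C3 drops to a single bond and C8-C9 drops to a single bond. C2-C9 rises to a double bond and C3-C8 rises to a double bond. New in the product is a saturated C7 bearing boron and hydrogen, with the cyano-bearing C9 now one ring atom removed from that carbon, across C2. On geometries from B3LYP-D3(BJ)/def2-SVP throughout: electronic energies in the gas phase, with barriers from the reactant at its lowest located minimum. This step's barrier is 16.2 kcal/mol at B3LYP-D3(BJ)/def2-SVP and 15.6 kcal/mol at ωB97M-V/def2-TZVP: it moves by -0.6 kcal/mol. That move has a median of -1.1 kcal/mol in its class (61 steps computed alike) and runs from -2.2 kcal/mol to -0.4 kcal/mol in eight of ten: this step lies inside that span. What carries over to a next step computed alike is the barrier at B3LYP-D3(BJ)/def2-SVP plus the class's median, with an allowance of 1.1 kcal/mol, as an estimate of the barrier at ωB97M-V/def2-TZVP: eight of ten or more of the counted steps lay inside. If nothing is added, this step's barrier at B3LYP-D3(BJ)/def2-SVP is 0.6 kcal/mol off the one at ωB97M-V/def2-TZVP; the class's median added gives a sum of 15.1 kcal/mol, 0.5 kcal/mol away: within the allowance. This step does not belong to the 61 steps counted.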